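`FC(F)(F)O/[C:7](=[CH:3]/[CH:5]=[CH2:8])[CH:9]=[CH2:2]`

In this case the only substituent sits on an inner carbon of an open chain: a trifluoromethoxy group, bound through its oxygen to C7. The step as drawn is `FC(F)(F)O/[C:7](=[CH:3]/[CH:5]=[CH2:8])[CH:9]=[CH2:2]>>FC(F)(F)O[C:7]1=[CH:9][CH2:2][CH2:8][CH:5]=[CH:3]1`. The chain runs C2, C9, C7, C3, C5, C8, with double bonds between C2 and C9, between C7 and C3, and between C5 and C8, so the substrate is a hexatriene. C2 and C8 are its two methylene ends and carry hydrogen alone, while C9, C3 and C5 bear one hydrogen each. Counted along the chain, C9 alone separates C7 from C2, whereas C3 and C5 separate it from C8. The double bond between C7 and C3 is drawn with C9 and C5 on the same side, which places the two methylene ends on arms that share one side of that bond.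

C8-C2 forms and closes a ring of six carbons, which makes the step an electrocyclic ring closure. The remaining changes can be read from the drawn product, a cyclohexadiene. The double bonds of the product stand between C7 and C9 and between C5 and C3, each displaced by one position from where the substrate has them. C7 thus stays doubly bonded, with C9 now as its partner in place of C3. C2 and C8 end up as two adjacent methylene carbons of the ring. Three double bonds go in; two double bonds and one new single bond come out, and no atom enters or leaves. The oxygen and the three fluorine atoms keep all their bonds.

No structure was relaxed in a solvent: each number there rests on single points at the gas-phase geometries and is set against the gas phase; energies are electronic, at B3LYP-D3(BJ)/def2-SVP, the barrier counted from the minimum at the reactant end of the path; 0.5 kcal/mol or less counts as about the same. For this ring closure the calculation finds a barrier of 18.2 kcal/mol in the gas phase. C7 remains the only carbon of the chain with a substituent other than hydrogen. The conductor-like model lowers the barrier by 0.3 kcal/mol in acetonitrile and lowers it by 0.2 kcal/mol in toluene: both count as about the same as in the gas phase. SMD lowers the barrier by 0.9 kcal/mol in acetonitrile and lowers it by 0.6 kcal/mol in toluene. The two continuum models part most for acetonitrile: SMD gives a barrier 0.6 kcal/mol lower than the conductor-like model. By charge is meant the IAO charge. The labelled atoms are the six carbons of the chain, and at them C8-C2 forms, C5-C3 rises to a double bond, C7-C9 rises to a double bond, C8-C5 drops to a single bond, C3-C7 drops to a single bond and C9-C2 drops to a single bond. The labelled atoms bear about as much charge, whatever its sign, at the transition state as at the reactant end of the path. In every 100 steps computed alike whose labelled atoms bear about as much charge, signs aside, at the transition state, acetonitrile in the conductor-like model lowers the barrier in 51, raises it in 16 and leaves it about the same in 33: this step belongs to the 33 with about the same barrier; in SMD acetonitrile lowers this step's barrier.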